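A: Read the groups first: `c1(OC[CH:4]=[CH2:6])[c:1]cc(C=C2C(=O)OC(OC2=O)c2ccccc2)cc1C>>c1(ccccc1)C1OC(=O)C(C(=O)O1)=Cc1c[c:1]2[C@H:4](COc2c(c1)C)[CH2:6]`. C1 carries the unpaired electron and sits next to the ring carbon that bears the ether oxygen. That oxygen is joined to a methylene group, which is bonded to C4, the inner alkene carbon. C6 is the terminal alkene carbon.

B: Which bonds change?

A: C4-C1 forms, and C6-C4 turns into a single bond. As drawn, the step is a five-membered ring closure by an aryl radical onto an allyl group.

B: What would one expect from the structures alone?

A: The forecaster reasoned that aryl sigma radicals were among the most reactive carbon radicals. It expected a strongly exothermic closure, so the transition state should come early and the barrier should be small. The forecaster thought the short tether would leave a real barrier, because the radical orbital would have to reach the alkene at a workable angle. It expected the forming bond to be long, and the ring constraint should keep it from stretching much further.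

B: How long is the forming bond at the transition state?

A: The saddle point shows C4-C1 at 2.31 Å at the saddle point. The guess of 2.29 Å for C4-C1 proved 0.02 Å too short.

B: And the alkene bond?

A: Across the three structures, the computation yields C6-C4 measuring 1.32 Å at the path's reactant end, C6-C4 measuring 1.34 Å in the transition structure and C6-C4 measuring 1.48 Å at the path's end. The new bond appears in the product with C4-C1 measuring 1.52 Å at the end of the path.

B: How large is the barrier?

A: Barriers count from the minimum on the reactant side, in gas-phase electronic energy. Behind both energies and geometries stands OrbMol v2, which is a neural network potential. The closure faces a barrier of 2.6 kcal/mol. The blind forecast of 5.5 kcal/mol for the barrier turned out 2.9 kcal/mol too high. The path was traced from a single starting conformer.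

B: Where does the step come out?

A: The closure comes with a reaction energy of -34.2 kcal/mol between the path's two minima. The potential imitates ωB97M-V with def2-TZVPD.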